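What goes on in this step, and what does it cost: `COC(OC)[C@@:9](C(C)C)([C:5](=[O:1])[O-:7])[N+:2](=O)[O-:8]>>COC(OC)[C:9](C(C)C)=[N+:2]([O-])[O-:8].[C:5](=[O:1])=[O:7]`?

Look at C9 as drawn. It carries four groups: an isopropyl group, a dimethoxymethyl group, a nitro group through N2, and a carboxylate group through C5. The formal negative charge of the carboxylate group stands on O7, and the nitro group has its formal plus on N2 and a formal minus on O8.

The step drawn here, read from left to right, is a loss of carbon dioxide from a nitroacetate anion.

Now compare the two sides. One bond breaks, C5-C9. Carbon C5 leaves with O1 and O7 as carbon dioxide, where O7-C5 rises to a double bond. On the other fragment, C9-N2 rises to a double bond, and the double bond from N2 to the unlabelled nitro oxygen drops to a single bond.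

From the structures alone, what height and what length should one look for? The forecaster reasoned that the electron pair left on C9 would spread onto the nitro group. It expected that to pull the barrier down compared with a simple alkyl carboxylate. It thought that the change at C9 from a tetrahedral to a trigonal center would favor cleavage as well. It reasoned that charge would have to move from the carboxylate oxygens into a carbon position before relaxing onto the nitro oxygens, and that this would keep a real cost in the climb. At the top of the climb, it expected C5-C9 to be considerably stretched.

So to the saddle point. The calculation locates one with a single imaginary frequency of 320i cm-1. The bond that breaks runs from a C5-C9 distance of 1.60 Å at the reactant end of the path to a C5-C9 distance of 2.22 Å at the transition state. On this distance, the forecast of 2.10 Å for C5-C9 came out 0.12 Å too short, which counts as a hit.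

For the bonding we need a scale: the charges are IAO charges and the bond orders are of Wiberg's kind, in the IAO basis, at B3LYP-D3(BJ)/ma-def2-SVP (with p functions on hydrogen). On that scale, C5-C9 has covered 68% of the way to its product bond order at the transition state, with a C5-C9 bond order of 0.27. Around the leaving carbon, the optimised structure has an O7-C5 bond order of 1.77 and a C5-O1 bond order of 1.77. Around N2, it has a C9-N2 bond order of 1.21 and an N2-O8 bond order of 1.30. The transition state is late, and the path has a single stage.

How high is that saddle point? The level is ωB97M-V/def2-TZVP//B3LYP-D3(BJ)/ma-def2-SVP (with p functions on hydrogen) in a conductor-like polarizable continuum model of water, the energies are given in free energy (low modes after Grimme, 1 M) and a barrier is counted from the reactant at its lowest located minimum, unless something else is named; the geometries were optimised in that medium too. For this step the calculation arrives at a barrier that comes to 14.4 kcal/mol above the reactant at its lowest located minimum, in free energy (low modes after Grimme, 1 M) at ωB97M-V/def2-TZVP//B3LYP-D3(BJ)/ma-def2-SVP (with p functions on hydrogen) in a conductor-like polarizable continuum model of water. The blind forecast of 22.0 kcal/mol for the barrier in free energy (low modes after Grimme, 1 M) above the reactant at its lowest located minimum at ωB97M-V/def2-TZVP//B3LYP-D3(BJ)/ma-def2-SVP (with p functions on hydrogen) in a conductor-like polarizable continuum model of water came out 7.6 kcal/mol too high.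

How does the medium enter? Going from the gas phase to a conductor-like polarizable continuum model of water at B3LYP-D3(BJ)/ma-def2-SVP (with p functions on hydrogen), both on the geometries optimised in a conductor-like polarizable continuum model of water, in electronic energy, raises the barrier, counted from the reactant at its lowest located minimum, by 5.7 kcal/mol.

And where does the step end? It ends at a reaction energy of -0.5 kcal/mol between the separate, relaxed molecules of the two sides, in free energy (low modes after Grimme, 1 M) at ωB97M-V/def2-TZVP//B3LYP-D3(BJ)/ma-def2-SVP (with p functions on hydrogen) in a conductor-like polarizable continuum model of water.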